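B: How high is the climb from this open chain to the closed ring?

A: Start from the drawing: `CC(C)(C)[C:3](=[O:2])[CH-:5][N+:9]#[C:1]C1OCCO1>>CC(C)(C)[c:3]1[o:2][c:1](C2OCCO2)[n:9][cH:5]1`. As drawn, from left to right, this step is a ring closure of a C-acyl nitrile ylide to an oxazole.

B: Which bonds have to change?

A: One new bond forms, C1-O2. O2 is the carbonyl oxygen on C3, and C1 is the carbon triple-bonded to N9. C5-C3 rises to a double bond and C3-O2 drops to a single bond. C1-N9 is drawn triple on the left and double in the product. The ring of the product has five atoms.

B: What sits on the reacting atoms?

A: C3 carries the tert-butyl group and C1 carries the dioxolane ring. C5 bears one hydrogen and the formal negative charge, and N9 bears the formal positive charge.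

B: How far has C1-O2 come at the saddle point?

A: The bond orders are of Wiberg's kind, in the IAO basis and the charges are IAO charges, at B3LYP-D3(BJ)/def2-SVP. The optimised structure has C1-O2 at 2.45 Å at the transition state, against C1-O2 at 1.36 Å at the product end of the path. There, C1-O2 stands at 12% of its change in bond order at the transition state, with a bond order of 0.19 for C1-O2.

B: And the remaining bonds of the new ring?

A: The same structure has a bond order of 1.21 for C5-C3, a bond order of 2.17 for C1-N9 and a bond order of 1.61 for C3-O2.

B: Does O2 give up charge as it reaches toward C1?

A: O2 has -0.49 e on O2 at the reactant end of the path and -0.49 e on O2 at the transition state. Its partner atom C1 has 0.01 e on C1 at the reactant end of the path and 0.10 e on C1 at the transition state.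

B: Where does that place the saddle point on the path?

A: The saddle point is early.

B: Now the energies.

A: Energies are given in electronic energy at ωB97M-V/def2-TZVP//B3LYP-D3(BJ)/def2-SVP in the gas phase and a barrier is counted from the reactant at its lowest located minimum, unless something else is named. The calculation gives a barrier that comes to 1.3 kcal/mol above the reactant at its lowest located minimum, in electronic energy at ωB97M-V/def2-TZVP//B3LYP-D3(BJ)/def2-SVP in the gas phase.

B: And where does the step end?

A: The ring closure ends with a reaction energy that comes to -48.1 kcal/mol between the reactant and the product, each at its lowest located minimum, in electronic energy at ωB97M-V/def2-TZVP//B3LYP-D3(BJ)/def2-SVP in the gas phase.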